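`CC(=O)[N-:7]/[N+:8](C)=[N:4]/C.c1coc([C:5]#[CH:2])c1>>CC(=O)[N:7]1[N:8](C)[N:4](C)[C:5](c2ccco2)=[CH:2]1`

`C/[N:4]=[N+:8](\C)[N-:7]C(=O)C(F)(F)F.c1coc([C:5]#[CH:2])c1>>C[N:4]1[N:8](C)[N:7](C(=O)C(F)(F)F)[CH:2]=[C:5]1c1ccco1`

Taken from left to right as drawn, the one reaction is a 1,3-dipolar cycloaddition of an azimine to an alkyne and so is the other.

In both members one molecule on the left-hand side is the same terminal alkyne, in which C5 carries the furan ring and C2 carries a hydrogen atom. The other molecule on that side is an azimine, a chain of the three nitrogen atoms N7, N8 and N4, with a methyl group on N8 and another on N4; N8 bears a formal positive charge and N7 a formal negative charge. The right-hand side of each reaction holds a single molecule, a five-membered ring of N7, N8, N4, C5 and C2 that bears no formal charges. Two bonds are new in this ring: N4-C5 forms and N7-C2 forms. N4-N8 drops to a single bond, and C5-C2 drops from a triple bond to a double bond. The one group that is changed stands on N7: an acetyl group in the acetyl member, a trifluoroacetyl group in the trifluoroacetyl member. On the left-hand side its carbonyl carbon is bonded directly to N7, the negatively charged end of the azimine. On the right-hand side that carbon is bonded to the same atom, now a ring atom and a neighbour of C2. The three fluorine atoms of the trifluoroacetyl member stand on the carbon atom beyond the carbonyl carbon, three bonds from N7 on each side, where the acetyl member has three hydrogen atoms.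

For both members the reaction energy is taken between the separate, relaxed molecules of the two sides, right-hand side less left-hand side; which member has the lower, that is the more negative, reaction energy is said only for differences above 1.0 kcal/mol; the four numbers rest on the structures optimised at B3LYP-D3(BJ)/def2-SVP; neither the kind of energy nor the medium changes: each number is an electronic reaction energy in the gas phase. Taken at M06-2X/def2-TZVP, the reaction energy is -65.6 kcal/mol in the acetyl member's case and -60.6 kcal/mol in the trifluoroacetyl member's; the acetyl member's reaction energy is the lower of the two, by 5.0 kcal/mol. The reaction energies at ωB97M-V/def2-TZVP are -67.9 kcal/mol (the acetyl member) and -63.3 kcal/mol (the trifluoroacetyl member): the acetyl member is lower in reaction energy by 4.6 kcal/mol. The difference, the trifluoroacetyl member's reaction energy less the acetyl member's, is itself a reaction energy: that of a formal exchange, the trifluoroacetyl member's reaction run forwards and the acetyl member's run backwards. From M06-2X/def2-TZVP to ωB97M-V/def2-TZVP, -2.3 kcal/mol is the shift of the acetyl member's reaction energy and -2.7 kcal/mol that of the trifluoroacetyl member's: the difference goes from +5.0 kcal/mol to +4.6 kcal/mol, a change of 0.4 kcal/mol. In this class, where 570 pairs of 377 reactions are counted, the median shift of a reaction energy is 2.8 kcal/mol in size, the median change of a difference 0.3 kcal/mol; eight in ten differences change by 0.7 kcal/mol or less; a lower member is named at M06-2X/def2-TZVP in 473 pairs; at ωB97M-V/def2-TZVP that member stays lower in 444, gives way in none, and the call is too close in 29; this pair is part of that count. On a further pair from this class, the difference at ωB97M-V/def2-TZVP can be put equal to the one at M06-2X/def2-TZVP, a rule that is off by 0.7 kcal/mol or less eight times out of ten; the ranking is kept in 444 of 473 ranked pairs; the 0.3 kcal/mol of a difference compares with 2.8 kcal/mol for a reaction energy on its own: at least double; what is measured is the change of level, not the error of either level. Held against that rule, this pair's difference changes by 0.4 kcal/mol, within the rule's 0.7 kcal/mol; the acetyl member stays the lower member, at M06-2X/def2-TZVP and at ωB97M-V/def2-TZVP.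

How often such an estimate holds was counted on some computed cases of the class; for further cases it may hold less often.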